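`COC(=O)[C:9]1=[C:2](C)[CH2:6][S@:8](=O)[O:4][CH2:3]1`

Question: what happens to the barrier for loss of sulfur dioxide from this six-membered ring when the methoxycarbonyl group on C9 is exchanged for an acetyl(methyl)amino group?

Answer: start from the drawing of the methoxycarbonyl member, `COC(=O)[C:9]1=[C:2](C)[CH2:6][S@:8](=O)[O:4][CH2:3]1>>COC(=O)[C:9]([C:2](C)=[CH2:6])=[CH2:3].O=[S:8]=[O:4]`. C9 carries the methoxycarbonyl group and is double-bonded to C2, which carries a methyl group. C9 is also bonded to C3, a methylene attached to O4. C2 is bonded to C6, a methylene attached to S8, and the bond between S8 and O4 closes the ring. The other member, `CC(=O)N(C)[C:9]1=[C:2](C)[CH2:6][S@@:8](=O)[O:4][CH2:3]1`, carries the acetyl(methyl)amino group in that place on C9. In both, C6-S8 and C3-O4 break in the same step. C9-C3 rises to a double bond, C6-C2 rises to a double bond, O4-S8 rises to a double bond, and C2-C9 drops to a single bond. The varied group sits next to a reacting atom: C9 is bonded to C3.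

The forecaster reasoned that positive character would develop on C3 and spread over C3, C9 and C2. It reasoned that a group on C9 able to push electron density into that array should bring the barrier down, and that one pulling density out should push it up. The forecaster judged the acetyl(methyl)amino group a net donor toward that array, and it thought the methoxycarbonyl group would withdraw density there. The forecaster concluded that the acetyl(methyl)amino member would have the lower barrier, and it guessed a size for the gap.

Unless something else is named, an energy here is an electronic energy at ωB97M-V/def2-TZVP on geometries from B3LYP-D3(BJ)/def2-SVP in the gas phase and a barrier is counted from the reactant at its lowest located minimum. The members are compared by their exo transition states, and the endo ones are left out. The blind forecast that the acetyl(methyl)amino member would have the lower barrier does not hold: the barrier in electronic energy above the reactant at its lowest located minimum at ωB97M-V/def2-TZVP//B3LYP-D3(BJ)/def2-SVP in the gas phase for the methoxycarbonyl member, 24.1 kcal/mol, is lower than that for the acetyl(methyl)amino member, 29.4 kcal/mol. The blind forecast of 2.0 kcal/mol for the gap by which the acetyl(methyl)amino member would lie below the other, both barriers taken in electronic energy above the reactant at its lowest located minimum at ωB97M-V/def2-TZVP//B3LYP-D3(BJ)/def2-SVP in the gas phase, came out 7.3 kcal/mol too large. In the calculation, the barrier in electronic energy above the reactant at its lowest located minimum at ωB97M-V/def2-TZVP//B3LYP-D3(BJ)/def2-SVP in the gas phase of the acetyl(methyl)amino member lies 5.3 kcal/mol above that of the methoxycarbonyl member.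

Now the two transition states, bond by bond. Bond orders are Wiberg bond orders in the IAO basis and charges are IAO charges, at B3LYP-D3(BJ)/def2-SVP. The bond beside the varied group is C3-O4. The two members are about the same in the share of its change in bond order that C3-O4 has made, the charge on C6 and the charge on O4, all at the transition state. The other breaking bond is C6-S8, reached from C9 through C2. Here the share of its change in bond order that C6-S8 has made at the transition state of the acetyl(methyl)amino member, 51%, is smaller than that at the transition state of the methoxycarbonyl member, 58%. Within the methoxycarbonyl member, at the transition state of the methoxycarbonyl member, C6-S8 and C3-O4 are about equally far along.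

Next, the charges on the atoms that lose a bond. At the carbon beside the varied group, the charge on C3 at the transition state of the acetyl(methyl)amino member, -0.14 e, is more negative than that at the transition state of the methoxycarbonyl member, -0.11 e. The sulfur end shows a charge of 1.26 e on S8 at the transition state of the methoxycarbonyl member and a charge of 1.24 e on S8 at the transition state of the acetyl(methyl)amino member.

Along the path, the transition state is central in both members. The step ends with the open-chain product and sulfur dioxide as separate molecules: the reaction energy in electronic energy between the separate, relaxed molecules of the two sides at ωB97M-V/def2-TZVP//B3LYP-D3(BJ)/def2-SVP in the gas phase for the methoxycarbonyl member, 10.6 kcal/mol, and that for the acetyl(methyl)amino member, 10.7 kcal/mol, are about the same. For the same two members, the barrier in electronic energy above the reactant at its lowest located minimum at B3LYP-D3(BJ)/def2-SVP in the gas phase for the acetyl(methyl)amino member, 25.0 kcal/mol, is higher than that for the methoxycarbonyl member, 18.9 kcal/mol.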